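The bonds to be made and broken stand in the drawing `C[C:10](=[CH:6][CH-:3][N+:4](C1CCC1)=[CH2:8])[CH3:5]>>C[C:10](/[CH:6]=[CH:3]\[N:4](C1CCC1)[CH3:8])=[CH2:5]`: H5-C8 forms and H5-C5 breaks.

The step drawn here, read from left to right, is a [1,6] shift of hydrogen from a methyl group, cis to the dipole on the far carbon of the vinyl group, to the methylene end of a vinyl azomethine ylide, giving an N-methyl-1-aminodiene.

What is the reactant? It is a neutral molecule with two formal charges. N4 carries the positive charge and is double-bonded to the methylene carbon C8. C3, bonded to N4, carries the negative charge. C3 is joined to C6, and C6 is double-bonded to C10.

What sits at the reacting atoms? C5 is a methyl carbon on C10, and H5 is one of its three hydrogens. C10 also bears a second methyl group. C8 bears two hydrogens, and N4 bears a cyclobutyl group as its third substituent.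

Which other bonds change? C5-C10 rises to a double bond, C10-C6 drops to a single bond, C6-C3 rises to a double bond, and N4-C8 drops to a single bond.

What is new in the product? It carries no formal charges. C5 is a methylene end, C8 is a methyl group on a neutral N4, and C10 and N4 are drawn cis across C6-C3.

The two barriers are taken from the reactant at its lowest located minimum; one level serves throughout, B3LYP-D3(BJ)/def2-SVP in the gas phase, for geometries and harmonic frequencies too; in this class one molecule passes through the saddle point.

The energy that vibrations keep at absolute zero, the zero-point energy, differs between starting point and saddle point: that difference is added to the electronic barrier.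

A barrier of 5.5 kcal/mol with zero-point energy stands beside this step's electronic barrier of 7.1 kcal/mol: the correction is -1.6 kcal/mol.

In the 127 steps counted for this class the median correction is -1.6 kcal/mol, four in five from -2.1 kcal/mol to -1.2 kcal/mol; this step's correction lies inside that range.

Once 1.6 kcal/mol was taken off, the electronic barrier came within the margin, 0.5 kcal/mol, of the barrier with zero-point energy in at least four of five counted steps; estimate a further step likewise.

Applied here the rule yields 5.5 kcal/mol, the calculation 5.5 kcal/mol; that leaves 0.0 kcal/mol, which is inside the margin.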